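One group is all that separates the two alkenes. `C[C:8](C)=[CH:2]OC(F)(F)F` carries trifluoromethoxy on C2, `C[C:8](C)=[CH:2]CC#N` carries cyanomethyl on C2, the rest of each molecule is the same, and each meets `FC(F)C#[N+][S-]`. With its labels, the trifluoromethoxy case runs `FC(F)[C:6]#[N+:5][S-:9].C[C:8](C)=[CH:2]OC(F)(F)F>>C[C:8]1(C)[C:6](C(F)F)=[N:5][S:9][C@@H:2]1OC(F)(F)F`. Read the drawn change atom by atom: C6-C8 forms, S9-C2 forms, C6-N5 drops to a double bond, and C8-C2 drops to a single bond. The varied group stands directly on C2, an atom that gains a bond in this step.

Before any number, a sceptic has to ask what is open. How high is the barrier for each member, and by how much do the two differ? Does the distance to C2 differ at the transition state? What of C6-C8, whose C8 is the neighbour of C2? How evenly do the two new bonds change, and where does the step end?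

Energies are needed for the opening question, and energies are given in electronic energy at ωB97M-V/def2-TZVP//B3LYP-D3(BJ)/def2-SVP in the gas phase, unless something else is named, and a barrier is counted from the separated molecules. Going from the cyanomethyl member to the trifluoromethoxy member raises the barrier in electronic energy above the separated molecules at ωB97M-V/def2-TZVP//B3LYP-D3(BJ)/def2-SVP in the gas phase by 2.0 kcal/mol, from 8.1 kcal/mol to 10.1 kcal/mol. One level of theory is thin evidence for a sceptic. A second look comes from the level of the geometries: the barrier in electronic energy above the separated molecules at B3LYP-D3(BJ)/def2-SVP in the gas phase for the cyanomethyl member, 1.9 kcal/mol, is lower than that for the trifluoromethoxy member, 3.8 kcal/mol.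

Next has to be known what the transition states look like, bond by bond, and the bond orders are of Wiberg's kind, in the IAO basis, at B3LYP-D3(BJ)/def2-SVP. Where on the path do they stand? The transition state is early in both members. Start with S9-C2, the bond at the carbon that carries the changed group: S9-C2 at the transition state of the trifluoromethoxy member, 2.88 Å, is longer than that bond at the transition state of the cyanomethyl member, 2.81 Å. Then comes the other new bond, where the trifluoromethoxy member has a C6-C8 distance of 2.24 Å at the transition state of the trifluoromethoxy member and the cyanomethyl member has a C6-C8 distance of 2.27 Å at the transition state of the cyanomethyl member. How far have the two bonds come? The mean share of their change in bond order that the two forming bonds have made at the transition state of the cyanomethyl member, 26%, and that at the transition state of the trifluoromethoxy member, 26%, are about the same. How evenly are they changing? The synchronicity at the transition state of the cyanomethyl member, 0.93, is larger than that at the transition state of the trifluoromethoxy member, 0.86. And once the ring has closed, where does each member end? The reaction energy in electronic energy between the separate, relaxed molecules of the two sides at ωB97M-V/def2-TZVP//B3LYP-D3(BJ)/def2-SVP in the gas phase for the cyanomethyl member, -59.6 kcal/mol, and that for the trifluoromethoxy member, -59.0 kcal/mol, are about the same.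

Does the S9-C2 distance at the transition state go along with the barrier in this pair?

In this pair the lower barrier in electronic energy above the separated molecules at ωB97M-V/def2-TZVP//B3LYP-D3(BJ)/def2-SVP in the gas phase goes with the shorter S9-C2 distance at the transition state.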